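Look at the two bridgehead carbons of `C[C@@H]1[C@@H](CO)[C@@H:9]2[N:1]=[N:2][C@@:3]1(C)[N:4]=[N:7]2`: what sits on them? C3 carries a methyl group and C9 carries a hydrogen, while the ring carbon next to C3 bears a methyl group and the ring carbon next to C9 bears a hydroxymethyl group. Here is the whole step as drawn: `C[C@@H]1[C@@H](CO)[C@@H:9]2[N:1]=[N:2][C@@:3]1(C)[N:4]=[N:7]2>>C[C@@H]1[C@@H](CO)[CH:9]=[N:1][N:2]=[C:3]1C.[N:7]#[N:4]`. The step drawn here, read from left to right, is a retro-Diels-Alder loss of dinitrogen from the bicyclic adduct of an azine and an alkene. Now read the two sides. On the left you have one molecule in which three two-atom bridges join C3 and C9: the N1-N2 bridge, the N4-N7 bridge and the bridge made of the two substituted ring carbons. On the right you have two molecules. One is `C[C:3]1=[N:2][N:1]=[CH:9][C@H](CO)[C@H]1C`, a single six-membered ring. The other is `[N:7]#[N:4]`, dinitrogen. Which bonds are gone? C3-N4 breaks and N7-C9 breaks, and N4 and N7 are now a molecule of their own. Which bonds are new? Between atoms that stood apart on the left, you find none. What you find are changes of drawn order: N4-N7 rises to a triple bond, C3-N2 rises to a double bond, C9-N1 rises to a double bond, and N1-N2 drops to a single bond. One set of geometries, optimised at B3LYP-D3(BJ)/def2-SVP, serves both levels; all energies are electronic energies in the gas phase; reaction energies are differences between the separate, relaxed molecules of the two sides. For this step the calculation gives a reaction energy of -30.7 kcal/mol at B3LYP-D3(BJ)/def2-SVP and of -36.6 kcal/mol at B3LYP-D3(BJ)/def2-TZVP: the reaction energy shifts by -5.9 kcal/mol. In this class, with 538 steps counted, the median shift is -5.9 kcal/mol and eight of ten fall between -6.4 kcal/mol and -5.3 kcal/mol; among those counted, this step lies inside that span. For a further step in this class, the estimate of the reaction energy at B3LYP-D3(BJ)/def2-TZVP is the value at B3LYP-D3(BJ)/def2-SVP less 5.9 kcal/mol, with a margin of 0.6 kcal/mol (how far the span above reaches from its median); the margin tells how well the one level can stand in for the other in this class, not how accurate either is. On this step -30.7 kcal/mol less 5.9 kcal/mol gives -36.6 kcal/mol, which is the value computed at B3LYP-D3(BJ)/def2-TZVP to the tenth.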